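Notes for later. Start at the reactant end, where every bond is still as drawn: `[CH:3]#[N+:6][NH-:7].C/[CH:8]=[N:9]/c1ccc(Cl)cc1>>C[C@@H:8]1[NH:7][N:6]=[CH:3][N:9]1c1ccc(Cl)cc1`

As drawn, from left to right, this step is a 1,3-dipolar cycloaddition of a nitrile imine to an imine.

Read the left side atom by atom. One partner is a chain of three heavy atoms, C3, N6 and N7: C3 carries one hydrogen and a triple bond to N6, N6 carries the formal positive charge, and N7 carries one hydrogen and the formal negative charge. The other partner has C8 and N9 joined by a double bond, with a methyl group and a hydrogen on C8 and a chlorinated benzene ring on N9.

Now the right side. C3-N9 and N7-C8 are the two bonds that form, and they close a five-membered ring of C3, N6, N7, C8 and N9. C3-N6 is triple on the left and double on the right. N9-C8 is double on the left and single on the right. On the right, N7 keeps its hydrogen and is bonded to N6 and C8, N9 is bonded to C3, C8 and the benzene ring, and C3 keeps its hydrogen. The formal charges on N6 and N7 are gone from the drawing, and C8 is a stereocentre with its methyl group, its hydrogen, N7 and N9 around it.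

Time to follow the path, with the conventions fixed once. For these notes, what follows is electronic energy at B3LYP-D3(BJ)/def2-SVP in the gas phase wherever nothing else is named, with each barrier counted from the complex of the two partners. Also, by bond order is meant the Wiberg bond order in the IAO basis, by charge the IAO charge.

Where does the transition state lie? The transition state lies at 24% of the stretch of the path in which the bonds change.

How high is the barrier? The calculation gives a 9.9 kcal/mol barrier in electronic energy above the complex of the two partners at B3LYP-D3(BJ)/def2-SVP in the gas phase. Right beside it stands an 11.1 kcal/mol barrier in electronic energy above the complex of the two partners at ωB97M-V/def2-TZVP//B3LYP-D3(BJ)/def2-SVP in the gas phase.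

Now look at C3-N9 and N7-C8 themselves. 25% into the stretch of the path in which the bonds change, the electronic energy at B3LYP-D3(BJ)/def2-SVP in the gas phase stands at 9.9 kcal/mol above the complex of the two partners; C3-N9 is 1.98 Å long (bond order 0.38), N7-C8 is 2.53 Å long (0.14).

How far have the two forming bonds come at the transition state? The two forming bonds have made 23% of their change in bond order at the transition state, on average: by that measure (under 40% early, over 60% late) it is early; where it lies on the way, in per cent of the stretch, is another measure.

Which of the two has come further there? C3-N9 is further along than N7-C8 at the transition state.

Do C3-N9 and N7-C8 change together or one after the other? Along the path C3-N9 changes before N7-C8.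

At what point of the path is each of them half changed? C3-N9 is half changed at 33% of the stretch of the path in which the bonds change, and N7-C8 is half changed at 66% of that stretch.

As for the overall shape, the path runs in two stages through a single transition state, with no minimum between them.

Back to C3-N9 and N7-C8 once more, now at the far side of the stretch. 99% into the stretch of the path in which the bonds change, the electronic energy at B3LYP-D3(BJ)/def2-SVP in the gas phase stands at 38.3 kcal/mol below the complex of the two partners; C3-N9 is 1.44 Å long (bond order 1.01), N7-C8 is 1.48 Å long (0.96).

At 99% of that stretch the path is not yet at its end: the energy there lies 10.6 kcal/mol above the minimum at the product end of the path. For the whole step, the calculation gives a reaction energy in electronic energy between the minima at the two ends of the path at B3LYP-D3(BJ)/def2-SVP in the gas phase that comes to -48.9 kcal/mol.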